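A: The step as drawn is `CC(C[CH:3]N[C@H](N)C(=O)Nc1nc(cs1)-c1c(n(c(c1)C)C)C)C.C(#N)[CH:2]=[CH2:1]>>n1c(-c2cc(C)n(C)c2C)csc1NC(=O)[C@H](N[C@@H:3](CC(C)C)[CH2:1][CH:2]C#N)N`. C3 is the radical carbon of the substrate. It carries one hydrogen, a nitrogen and the methylene group of a branched alkyl chain. That nitrogen sits on a carbon that bears an amino group and an amide carbonyl.

B: And the other partner?

A: In the acrylonitrile, C2 bears the cyano group and C1 is the bare methylene end. In the product, C3 is bonded to C1, and the radical carbon is C2, right beside the cyano group.

B: What kind of step is that?

A: The drawing shows an attack of a carbon radical on an alkene that bears an acceptor group.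

B: Which bonds change in the drawing?

A: C3-C1 forms, and it is the one new bond. C1-C2 drops to a single bond. Nothing breaks as drawn.

B: Then two questions about the saddle point. How far apart are C3 and C1 there, and how long is C1-C2?

A: The optimised structure has C3-C1 measuring 2.34 Å in the transition state and C1-C2 at 1.36 Å at the saddle point.

B: What are the lengths to set beside those?

A: The calculation also has a C1-C2 length of 1.33 Å at the start of the path, C1-C2 at 1.49 Å at the product end of the path and C3-C1 at 1.55 Å at the end of the path.

B: Now the energy. How high is the barrier for this radical carbon and this alkene?

A: For the energies, the scale is gas-phase electronic energy, from the partners' complex. OrbMol v2 (a neural network potential) gave both energies and geometries. The calculation puts the step at a 2.2 kcal/mol barrier. The barrier is counted from one arrangement and conformer of the partners, and a lower one is not ruled out.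

B: And where does the step finish?

A: The computed step has a reaction energy that comes to -20.2 kcal/mol from start to end of the path. The potential aims to copy ωB97M-V in def2-TZVPD.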